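`O[C:2](O)=[CH2:7].C[C:4](N)=[O:1]>>C[C@:4]1(N)[O:1][CH2:7][C:2]1(O)O` is the first reaction; `[H]/[N:6]=[N:11]\OC.[NH3:3]>>CO[NH:11][NH:6][NH2:3]` is the second reaction. Of the ring closure between a dihydroxy alkene and acetamide and the addition of ammonia to a methoxy diazene, which has the higher barrier in electronic energy, which the higher barrier in free energy, and do the two keep their order?

The ring closure starts from the alkene `O[C:2](O)=[CH2:7]` and the amide `C[C:4](N)=[O:1]`. C2 carries two hydroxyl groups and is doubly bonded to C7, a methylene end with two hydrogens. C4 is the carbonyl carbon of the amide: it bears a methyl group and an amino group, and its double bond runs to O1. Two bonds form in this reaction. C4-C2 forms between the carbonyl carbon and the carbon with the hydroxyl groups, and O1-C7 forms between the carbonyl oxygen and the methylene end. In the same step C2-C7 drops to a single bond, and C4-O1 drops to a single bond. Every atom of the alkene and of the amide is still present in the product `C[C@:4]1(N)[O:1][CH2:7][C:2]1(O)O`. That product holds a ring of four atoms, three carbons and one oxygen, which runs C4, O1, C7, C2 and back to C4. C2 keeps its two hydroxyl groups beside its two ring bonds. C4 keeps its methyl and amino groups beside its two ring bonds. New at the end are the ring itself and a carbon, C4, that bears four different groups, with a configuration fixed in the drawing. Each hydrogen ends on the atom that held it at the start.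

The chain of nitrogens starts from the diazene `[H]/[N:6]=[N:11]\OC` and ammonia, `[NH3:3]`. N6 carries a hydrogen and is doubly bonded to N11, and N11 carries a methoxy group through its oxygen. Ammonia brings N3 with three hydrogens, one of them named H3. Two bonds form here as well: N11-H3 forms, and N6-N3 forms. N3-H3 breaks, and N11-N6 drops to a single bond. The hydrogen H3 passes from the ammonia nitrogen to the nitrogen that bears the methoxy group, while N3 attaches to the other end of the former double bond. The product `CO[NH:11][NH:6][NH2:3]` is an open chain of three nitrogens, N11, N6 and N3, with the methoxy group at the N11 end and an amino group at the N3 end. New at the end are a hydrogen on N11 and a nitrogen on N6.

Side by side, the drawings share an outline: in each, two new bonds appear and a double bond becomes a single one. The first reaction has two such double bonds and the second reaction has one, along with a bond that breaks. The new bonds join carbon to carbon and oxygen to carbon in the first reaction, nitrogen to hydrogen and nitrogen to nitrogen in the second reaction. The first product has eight heavy atoms, the second five. The first reaction ends in a ring, the second reaction in a chain. Between the ring closure at the amide and the chain building at the diazene, in the second reaction a hydrogen is among the atoms whose bonds form or break, in the first reaction none is; both start from two molecules and end as one; the two are paired because their electronic barriers lie within 5.0 kcal/mol, their heavy atoms within three, they share no molecule and are not of one class.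

At the transition state of the ring closure, C2, C4, O1 and C7 form a ring of four atoms. At the transition state of the chain building, N3, H3, N11 and N6 form a ring of four atoms too.

The level is ωB97M-V/def2-TZVP on geometries from B3LYP-D3(BJ)/def2-SVP in the gas phase throughout; each barrier is counted from the separated molecules. Zero-point and thermal terms come from a frequency calculation at B3LYP-D3(BJ)/def2-SVP, at 298.15 K. For the first reaction, in kcal/mol: 71.4 in electronic energy, 72.2 with zero-point energy, 71.0 as an enthalpy, 86.3 as a free energy (harmonic, 1 atm), 84.0 as a free energy (low modes after Grimme, 1 M). The second reaction's barrier in kcal/mol: electronic energy 73.7; with zero-point energy 73.3; enthalpy 72.0; free energy (harmonic, 1 atm) 82.6; free energy (low modes after Grimme, 1 M) 81.0. From 1 atm to 1 M both free-energy barriers fall by 1.9 kcal/mol at 298.15 K (RT ln 24.46): in each reaction two molecules become one saddle point. Apart from the standard state, the last step moves the first reaction's barrier by about -0.5 and the second's by about +0.3 kcal/mol: the low modes' treatment after Grimme.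

The second reaction's barrier is the higher by 2.3 kcal/mol in electronic energy and the lower by 3.0 kcal/mol in free energy (low modes after Grimme, 1 M): the two have changed places. Zero-point energy gives +1.2, the step to enthalpy +0.1, the step to free energy +4.7 and the last step -0.7 kcal/mol to the first reaction's barrier less the second's; a plus raises the first reaction's barrier against the second's. No other step moves the gap as far as the step to free energy does; that step leads in 42 of every 100 pairs of this kind (a hydrogen at the changing bonds in one reaction alone; both from two molecules to one) chosen as this one is, computed alike, in which one step leads at all; the step to free energy and the last step pull against each other. Going from enthalpy to free energy (harmonic, 1 atm) moves the first reaction's barrier by +15.3 and the second reaction's by +10.6 kcal/mol: the first reaction's step is the higher by 4.7 kcal/mol. The first reaction: translation +10.8, rotation +5.9, vibrations -1.4 kcal/mol: together the step of +15.3 kcal/mol from enthalpy to free energy (harmonic, 1 atm). The second reaction: translation +10.0, rotation +2.7, vibrations -2.1 kcal/mol: together the step of +10.6 kcal/mol from enthalpy to free energy (harmonic, 1 atm). The gap between the two steps comes from the motion of whole molecules (translation and rotation), 4.0 kcal/mol, and, the same way, from the vibrations, 0.7 kcal/mol; the larger of the two differences comes from the motion of whole molecules in 82 of 100 pairs of this kind in which this step leads. In this pair, as in 67 of 100 of its kind, the lower zero-point step is that of the reaction with a hydrogen among the atoms whose bonds form or break; here every pair of the kind is counted, whichever step leads, and only the two zero-point steps are compared.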